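Look at the two molecules as drawn and note what sits on each reacting atom. In the azide `COC(=O)[N:8]=[N+:2]=[N-:9]` the ester group stands on N8, N2 is the middle nitrogen, and N9 at the other end carries no group. In the partner `CCO[CH:7]=[C:4](C)C` the double bond joins C7 to C4. C7 bears the ethoxy group and one hydrogen, and C4 bears two methyl groups.

So what can these two do? Each end of the azide can reach either end of the double bond, and that gives you a fork. One way pairs N8 with C4 and N9 with C7; this is the path named methyl-bearing carbon at substituted nitrogen, drawn as `COC(=O)[N:8]=[N+:2]=[N-:9].CCO[CH:7]=[C:4](C)C>>CCO[C@H:7]1[N:9]=[N:2][N:8](C(=O)OC)[C:4]1(C)C`. Here N8-C4 forms and N9-C7 forms. The other way pairs N8 with C7 and N9 with C4; this is the path named methyl-bearing carbon at terminal nitrogen, drawn as `COC(=O)[N:8]=[N+:2]=[N-:9].CCO[CH:7]=[C:4](C)C>>CCO[C@@H:7]1[N:8](C(=O)OC)[N:2]=[N:9][C:4]1(C)C`. Here N8-C7 forms and N9-C4 forms.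

What do the two have in common? Two bonds form on each path, the drawn product is a ring of five atoms, and the carbon-carbon double bond drops to a single bond, as does the N2-N8 double bond. What differs is which carbon ends up on which nitrogen: in one product N8 is bonded to C4 with its methyl groups, and in the other N8 is bonded to C7 with its ethoxy group.

Which pairing would you bet on from the structures alone? The forecaster reasoned that the ethoxy group would push electron density onto C4. It reasoned that C4 would then be the nucleophilic end of the double bond, and that C7 would be the end best able to carry positive charge. The forecaster argued that the ester group would leave the whole azide electron poor, and that N9 would be its most electrophilic site. It thought that N8 would be the nitrogen least eager to meet a nucleophilic carbon. It reasoned that bringing the methyl groups of C4 up to the ester group on N8 would add a further penalty on the other path. The forecaster expected that C4 would pair with N9 and C7 with N8. The forecaster judged that the methyl-bearing carbon at terminal nitrogen path would have the lower barrier, and that the preference would be a clear one.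

The level is ωB97M-V/def2-TZVP//B3LYP-D3(BJ)/def2-SVP in the gas phase, the energies are given in electronic energy and a barrier is counted from the separated molecules, unless something else is named. The blind forecast that the methyl-bearing carbon at terminal nitrogen path would have the lower barrier holds: the barrier in electronic energy above the separated molecules at ωB97M-V/def2-TZVP//B3LYP-D3(BJ)/def2-SVP in the gas phase on the methyl-bearing carbon at terminal nitrogen path, 15.6 kcal/mol, is lower than that on the methyl-bearing carbon at substituted nitrogen path, 21.8 kcal/mol. As for the size of the gap, the blind forecast of 4.0 kcal/mol for the gap by which the methyl-bearing carbon at terminal nitrogen path would lie below the other, both barriers taken in electronic energy above the separated molecules at ωB97M-V/def2-TZVP//B3LYP-D3(BJ)/def2-SVP in the gas phase, came out 2.2 kcal/mol too small.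

Now follow each path to its transition state, a ring of five reacting atoms in both cases. How far have the new bonds come there? Bond orders are Wiberg bond orders in the IAO basis and charges are IAO charges, at B3LYP-D3(BJ)/def2-SVP. N8-C4 has covered 28% of the way to its product bond order at the transition state of the methyl-bearing carbon at substituted nitrogen path, and N9-C7 has covered 35% of the way to its product bond order. Turn to the other path. N8-C7 has covered 21% of the way to its product bond order at the transition state of the methyl-bearing carbon at terminal nitrogen path, and N9-C4 has covered 42% of the way to its product bond order. At the transition state of the methyl-bearing carbon at terminal nitrogen path, N8-C7 is less advanced than N9-C4. And where do the saddle points stand along the way? The transition state is early in both paths.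

So what is the verdict on the computed pair? The methyl-bearing carbon at terminal nitrogen path is favoured over the methyl-bearing carbon at substituted nitrogen path, of the paths computed. Between the two saddle points, the barrier in electronic energy above the separated molecules at ωB97M-V/def2-TZVP//B3LYP-D3(BJ)/def2-SVP in the gas phase of the methyl-bearing carbon at substituted nitrogen path lies 6.2 kcal/mol above that of the methyl-bearing carbon at terminal nitrogen path.

What about the products? Both are rings of five atoms, and the reaction energy in electronic energy between the separate, relaxed molecules of the two sides at ωB97M-V/def2-TZVP//B3LYP-D3(BJ)/def2-SVP in the gas phase on the methyl-bearing carbon at substituted nitrogen path, -33.1 kcal/mol, is higher than that on the methyl-bearing carbon at terminal nitrogen path, -35.5 kcal/mol. The same two saddle points have a second pair of barriers, and the barrier in electronic energy above the separated molecules at B3LYP-D3(BJ)/def2-SVP in the gas phase on the methyl-bearing carbon at substituted nitrogen path, 13.3 kcal/mol, is higher than that on the methyl-bearing carbon at terminal nitrogen path, 7.6 kcal/mol.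

Where do the two transition states differ in charge? Look at the two ends of the azide. For N9, the charge on N9 at the transition state of the methyl-bearing carbon at terminal nitrogen path, -0.14 e, is more positive than that at the transition state of the methyl-bearing carbon at substituted nitrogen path, -0.17 e. For N8, the charge on N8 at the transition state of the methyl-bearing carbon at terminal nitrogen path, -0.30 e, is more negative than that at the transition state of the methyl-bearing carbon at substituted nitrogen path, -0.24 e. Does the charge on N8 at the transition state go along with the barrier in this pair?

In this pair the lower barrier in electronic energy above the separated molecules at ωB97M-V/def2-TZVP//B3LYP-D3(BJ)/def2-SVP in the gas phase goes with the more negative charge on N8 at the transition state.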